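On seeing `CCC(=O)[N-:6][N+:1](C)=[CH2:8].c1coc([C:9]#[CH:4])n1>>CCC(=O)[N:6]1[N:1](C)[CH2:8][CH:4]=[C:9]1c1ncco1` the forecaster thought the acyl group on N6 would pull the negative charge into the carbonyl and leave a less reactive dipole. The step drawn here, read from left to right, is a 1,3-dipolar cycloaddition of an azomethine imine to an alkyne. Partner A is `[CH2:8]=[N+:1](C)[N-:6]C(=O)CC`, which bears N1, N6 and C8, and partner B is `[CH:4]#[C:9]c1ncco1`, which bears C4 and C9.

Reading the drawing, for my own reference: N1 carries a methyl group and is double-bonded to the methylene carbon C8, N6 sits on N1 and carries the acyl group, and the alkyne has its hydrogen on C4 and the oxazole ring on C9. Two bonds form as drawn, C8-C4 and N6-C9, and they close the ring of the product. In that ring C8-N1 drops to a single bond, and the triple bond between C4 and C9 ends up as a double bond.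

Back to the forecaster's line of thought. The forecaster reasoned that the delocalized charge would push the barrier upward. The oxazole ring on C9 was thought to polarize the triple bond so that C4 would be the more nucleophilic end and a good match for the electrophilic carbon C8. The forecaster expected C8-C4 to be the more advanced bond at the transition state and N6-C9 to be still quite long. The forecaster judged that the loss of the triple bond and the reorganization of the delocalized dipole would also weigh on the barrier. The forecaster concluded that the transition state would be central because the forming bonds should still be far from their final lengths in a strongly exothermic reaction.

Now the optimised transition state, starting from the two forming bonds. The optimised structure has C8-C4 at 2.17 Å at the transition state, and the forecast of 2.18 Å for C8-C4 is 0.01 Å longer than the calculated value and counts as a hit. At the nitrogen end, the calculation finds N6-C9 at 2.55 Å; the forecast of 2.55 Å for N6-C9 is exactly the calculated value and counts as a hit. For comparison, the computed product has C8-C4 at 1.51 Å at the product end of the path and N6-C9 at 1.42 Å.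

Length gives one view of the forming bonds, and bond order gives another. Bond orders are Wiberg bond orders in the IAO basis and charges are IAO charges, at B3LYP-D3(BJ)/def2-SVP. The saddle point has C8-C4 with a bond order of 0.33 at the transition state and N6-C9 with a bond order of 0.15. Of the bonds drawn as multiple on the left, the same structure has C8-N1 with a bond order of 1.42 and C4-C9 with a bond order of 2.51. C8-C4 has covered 32% of the way to its product bond order, and N6-C9 has covered 14% of the way to its product bond order. On average the two forming bonds stand at 23% of their change in bond order, with a synchronicity of 0.62 at the transition state. On the position of the saddle point along the path, the blind forecast that the transition state would be central does not hold: the transition state is early.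

Next, the charge. N6 carries -0.40 e on N6 at the reactant end of the path, and the saddle point has -0.33 e on N6 at the transition state. Between the partners, partner A has given up 0.06 e of charge at the transition state, and partner B has taken up 0.06 e of charge at the transition state.

Then the energies, which need their setting fixed. The setting, unless another is named: electronic energy, M06-2X/def2-TZVP//B3LYP-D3(BJ)/def2-SVP, the gas phase, with a barrier measured from the separated molecules. For the separate partners, the orbitals come out with the HOMO of partner A at -6.0 eV at B3LYP-D3(BJ)/def2-SVP and the LUMO of partner A at -1.7 eV at B3LYP-D3(BJ)/def2-SVP. Partner B has the HOMO of partner B at -6.8 eV at B3LYP-D3(BJ)/def2-SVP and the LUMO of partner B at -1.3 eV at B3LYP-D3(BJ)/def2-SVP. Which pairing of these orbitals lies closer? The gap from the HOMO of partner B to the LUMO of partner A at B3LYP-D3(BJ)/def2-SVP, 5.1 eV, is larger than the gap from the HOMO of partner A to the LUMO of partner B at B3LYP-D3(BJ)/def2-SVP, 4.7 eV.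

Last come the two energies of the step itself. Across the whole step the calculation gives a -61.7 kcal/mol reaction energy between the separate, relaxed molecules of the two sides, in electronic energy at M06-2X/def2-TZVP//B3LYP-D3(BJ)/def2-SVP in the gas phase. The climb to the transition state comes out as a barrier of 10.7 kcal/mol above the separated molecules, in electronic energy at M06-2X/def2-TZVP//B3LYP-D3(BJ)/def2-SVP in the gas phase. The blind forecast of 17.0 kcal/mol for the barrier in electronic energy above the separated molecules at M06-2X/def2-TZVP//B3LYP-D3(BJ)/def2-SVP in the gas phase lies 6.3 kcal/mol over the calculated value.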